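`CC(N[CH:4]([OH:9])[CH2:5]C)[C:1](O)=[O:3]`

The bonds to be made and broken run among the named atoms C1, O3, C4, C5, O9 and H9 of the reaction as drawn: `CC(N[CH:4]([OH:9])[CH2:5]C)[C:1](O)=[O:3]>>CC(N[CH:4]=[O:9])[C:1](O)([OH:3])[CH2:5]C`. The bonds that change in this step: a carbon-carbon bond forms, a hydrogen-oxygen bond forms, a carbon-carbon bond breaks, a hydrogen-oxygen bond breaks, a carbon-oxygen single bond becomes a double bond and a carbon-oxygen double bond becomes a single bond; the members of its class, steps that start from one molecule, drawn from two public data sets and recomputed here, share this pattern. Of a structure only the changing bonds, and which of them have an atom in common, decide on membership; 10 non-hydrogen atoms is the largest member's size.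

The reactant is an amino acid with a substituted nitrogen. Its central carbon bears a methyl group, the nitrogen and the carboxylic acid carbon C1. C1 carries a hydroxyl group and the doubly bonded oxygen O3. The nitrogen is also bonded to C4, a carbon that bears one hydrogen, the hydroxyl oxygen O9 and the methylene carbon C5 of an ethyl group. H9 is the hydrogen on O9. Two transfers make up the step. The ethyl group passes from C4 to C1 through C5: C4-C5 breaks and C5-C1 forms. H9 passes from O9 to O3: O9-H9 breaks and O3-H9 forms. C4-O9 rises to a double bond, and C1-O3 drops to a single bond. At the saddle point the reacting atoms form a ring of six atoms, running from C1 through O3, H9, O9, C4 and C5 and back to C1. The product, `C[CH2:5][C:1](O)([OH:3])C(C)N[CH:4]=[O:9]`, has a new formyl group on the nitrogen, with C4 bearing one hydrogen and the doubly bonded O9. C1 is now a geminal diol carbon: it bears two hydroxyl groups, one of them O3 with the former H9, and the ethyl group through C5.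

Electronic energies in the gas phase, barriers from the minimum at the reactant end of the path; both levels on geometries from B3LYP-D3(BJ)/def2-SVP. From M06-2X/def2-TZVP to ωB97M-V/def2-TZVP this step's barrier goes from 76.5 kcal/mol to 76.8 kcal/mol: by +0.3 kcal/mol. For that change the class's median is +0.4 kcal/mol over 178 steps computed alike; eight of ten lie between -0.5 kcal/mol and +2.2 kcal/mol; this step lies inside that span. In the median the class hardly moves, by +0.4 kcal/mol: what matters is the allowance; the barrier at ωB97M-V/def2-TZVP of a next step computed alike is estimated by its barrier at M06-2X/def2-TZVP with the class's median added, give or take 1.8 kcal/mol: the sum lay that near in eight of ten or more of the steps counted. If nothing is added, this step's barrier at M06-2X/def2-TZVP is 0.3 kcal/mol off the one at ωB97M-V/def2-TZVP; the sum with the median, 76.9 kcal/mol, is 0.1 kcal/mol off, within the allowance. This step is itself among the 178 steps counted.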